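The groups on and next to the reacting atoms can be read straight off the drawing: `C=C[N:4]=[N+:3]=[N-:7].COC(=O)C[C:9]#[C:6]C>>C=C[n:4]1[n:3][n:7][c:6](C)[c:9]1CC(=O)OC`. The step drawn here, read from left to right, is a 1,3-dipolar cycloaddition of an azide to an alkyne.

On the left, `C=C[N:4]=[N+:3]=[N-:7]` is vinyl azide. A vinyl group sits on N4, and the azide chain runs on through N3, which carries the formal plus charge, to N7, which carries the formal minus charge and bears no other group. Its partner, `COC(=O)C[C:9]#[C:6]C`, is an alkyne with a methyl ester on one arm. The triple bond joins C9 and C6. C6 carries a plain methyl group. C9 carries a methylene group, and that methylene is bonded to the carbonyl carbon of the ester.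

On the right stands one molecule, `C=C[n:4]1[n:3][n:7][c:6](C)[c:9]1CC(=O)OC`, a triazole. Its ring has five atoms: three nitrogens and two carbons. Two bonds are new. N4-C9 forms between the nitrogen with the vinyl group and the carbon with the ester arm, and N7-C6 forms between the end nitrogen of the azide and the carbon with the methyl group. The triple bond of the alkyne is gone, with C9-C6 drawn as a ring bond. N3-N7 is a ring bond as well, with N3 and N7 drawn uncharged.

Electronic energies in the gas phase are used throughout; by reaction energy is meant the difference between the separate, relaxed molecules of the two sides; only the level of the energy changes: the geometries are those of B3LYP-D3(BJ)/def2-SVP. This step's reaction energy reads -72.0 kcal/mol at B3LYP-D3(BJ)/def2-SVP and -64.1 kcal/mol at B3LYP-D3(BJ)/def2-TZVP: the reaction energy shifts by +7.9 kcal/mol. Within the class, over 427 counted steps, the shift has a median of +8.2 kcal/mol, eight of ten from +7.1 kcal/mol to +9.3 kcal/mol; this step is among those counted and lies inside that span. Given a further step of the class, add 8.2 kcal/mol to the value at B3LYP-D3(BJ)/def2-SVP, and the result estimates its reaction energy at B3LYP-D3(BJ)/def2-TZVP, allowing 1.1 kcal/mol, that span's farthest reach from its median; that margin is on the change of level alone. For this step the rule yields -72.0 kcal/mol plus 8.2 kcal/mol, that is -63.8 kcal/mol; the calculation at B3LYP-D3(BJ)/def2-TZVP has -64.1 kcal/mol, 0.3 kcal/mol away, inside the margin.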